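`C/[N:3]=[N+:6](\C)[N-:5]C.FC(F)(F)[C:9]#[C:2]C(F)(F)F`

As drawn, each chain of three nitrogens carries a methyl group on N3 and on N6, with the formal positive charge on N6 and the formal negative charge on N5. The group on N5 is the one change: a methyl group in the methyl member, `C/[N:3]=[N+:6](\C)[N-:5]C`, and a methoxycarbonyl group in the methoxycarbonyl member, `C/[N:3]=[N+:6](\C)[N-:5]C(=O)OC`. The partner in both reactions is `FC(F)(F)[C:9]#[C:2]C(F)(F)F`, with a trifluoromethyl group on each of C2 and C9. The varied group therefore sits directly on an atom that gains a bond: N5-C2 forms, N3-C9 forms as well, and a ring of five atoms closes.

The forecaster reasoned that the two trifluoromethyl groups would give the alkyne a low empty orbital. It reasoned that donation from the nitrogen chain into that orbital would be the main interaction. The forecaster judged that a methyl group on N5 would leave the electron pair of N5 available for bonding to C2. It reasoned that a methoxycarbonyl group would draw the negative charge into its carbonyl and stabilise the reactant. It expected part of that stabilisation to be lost at the transition state. The forecaster concluded that the methyl member would have the lower barrier, and it expected a definite gap between the two barriers.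

Energies are given in electronic energy at ωB97M-V/def2-TZVP//B3LYP-D3(BJ)/def2-SVP in the gas phase, unless something else is named, and a barrier is counted from the separated molecules. The blind forecast that the methyl member would have the lower barrier does not hold: the barrier in electronic energy above the separated molecules at ωB97M-V/def2-TZVP//B3LYP-D3(BJ)/def2-SVP in the gas phase for the methoxycarbonyl member, 5.2 kcal/mol, is lower than that for the methyl member, 12.8 kcal/mol. On the size of the gap, the blind forecast of 4.0 kcal/mol for the gap by which the methyl member would lie below the other, both barriers taken in electronic energy above the separated molecules at ωB97M-V/def2-TZVP//B3LYP-D3(BJ)/def2-SVP in the gas phase, came out 11.6 kcal/mol too large. Read from one member to the other, the barrier in electronic energy above the separated molecules at ωB97M-V/def2-TZVP//B3LYP-D3(BJ)/def2-SVP in the gas phase of the methoxycarbonyl member lies 7.6 kcal/mol below that of the methyl member.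

By bond order is meant the Wiberg bond order in the IAO basis, at B3LYP-D3(BJ)/def2-SVP. The varied group stands on N5, and the bond to ask about is N5-C2. N5-C2 at the transition state of the methoxycarbonyl member, 2.13 Å, is shorter than that bond at the transition state of the methyl member, 2.22 Å. At the other end of the nitrogen chain, the bond to look at is N3-C9. The two members are about the same in the N3-C9 distance and the mean share of their change in bond order that the two forming bonds have made, all at the transition state. Within each member, N3-C9 at the transition state of the methyl member, 2.22 Å, and N5-C2, 2.22 Å, are about the same, and N3-C9 at the transition state of the methoxycarbonyl member, 2.22 Å, is longer than N5-C2, 2.13 Å. Counted in bond order, at the transition state of the methyl member, N5-C2 and N3-C9 are about equally far along, and at the transition state of the methoxycarbonyl member, N5-C2 and N3-C9 are about equally far along. How evenly do the two bonds change? The synchronicity at the transition state of the methyl member, 1.00, is larger than that at the transition state of the methoxycarbonyl member, 0.93. On the position along the path, the transition state is early in both members.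

Both steps end in a ring of N3, N6, N5, C2 and C9. For these products, the reaction energy in electronic energy between the separate, relaxed molecules of the two sides at ωB97M-V/def2-TZVP//B3LYP-D3(BJ)/def2-SVP in the gas phase for the methyl member, -62.4 kcal/mol, is higher than that for the methoxycarbonyl member, -69.4 kcal/mol. For the geometry's own level, the barrier in electronic energy above the separated molecules at B3LYP-D3(BJ)/def2-SVP in the gas phase for the methoxycarbonyl member, -1.9 kcal/mol, is lower than that for the methyl member, 7.5 kcal/mol.

Does the N5-C2 distance at the transition state go along with the barrier in this pair?

In this pair the lower barrier in electronic energy above the separated molecules at ωB97M-V/def2-TZVP//B3LYP-D3(BJ)/def2-SVP in the gas phase goes with the shorter N5-C2 distance at the transition state.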